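Take `CC(=O)[N-:3]/[N+:6](C)=[N:2]/C.C[C:1]#[C:8]Br>>CC(=O)[N:3]1[N:6](C)[N:2](C)[C:1](C)=[C:8]1Br`: two bonds have to be made, N2-C1 and N3-C8, and no bond has to be broken outright. What has to give way is bond order. N2-N6 drops to a single bond, and C1-C8 drops from a triple bond to a double bond. N6-N3 is drawn as a single bond on both sides of the arrow, so I give it no change of its own here.

Now look at what goes into the flask. `C/[N:2]=[N+:6](\C)[N-:3]C(C)=O` is an open chain of three nitrogens with N6 in the middle. N3 is at one end, and it carries the acetyl group and a formal minus charge. N6 carries a methyl group and a formal plus charge, and it is double-bonded to N2, which carries a second methyl group. The other molecule, `C[C:1]#[C:8]Br`, is an alkyne: C1 bears a methyl group and C8 bears bromine.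

The labels say how the pieces join. N2, with its methyl group, goes to C1, the carbon with the methyl group. N3, with its acetyl group, goes to C8, the carbon with the bromine. Every group stays on the atom it started on. The product, `CC(=O)[N:3]1[C:8](Br)=[C:1](C)[N:2](C)[N:6]1C`, is a five-membered ring that runs N3, N6, N2, C1, C8 and back to N3, with the double bond between C1 and C8. Each of the three nitrogens now has three single bonds, and the drawing shows no formal charge on any atom. At the saddle point of this step, the reacting atoms form a ring of five atoms.

Energies are electronic, at B3LYP-D3(BJ)/def2-SVP; the barrier is counted from the complex of the two partners; each number in a solvent rests on single points at the gas-phase geometries and is set against the gas phase; 0.5 kcal/mol or less counts as about the same. The calculation finds a barrier of 17.7 kcal/mol in the gas phase for this ring closure. In acetonitrile the conductor-like model raises the barrier by 0.5 kcal/mol and SMD lowers it by 0.2 kcal/mol: both count as about the same as in the gas phase. In toluene the conductor-like model raises the barrier by 0.3 kcal/mol and SMD lowers it by 0.6 kcal/mol: the first counts as about the same as in the gas phase. The acetyl group stays on N3 and the bromine stays on C8 throughout the step. Acetonitrile and toluene leave the barrier about where the other does, 0.2 kcal/mol apart, both in the conductor-like model. By charge is meant the IAO charge. The labelled atoms are N2, N6 and N3 of the nitrogen chain and C1 and C8 of the alkyne, and at them N2-C1 and N3-C8 form, N2-N6 drops to a single bond, C1-C8 drops to a double bond, and N6-N3 stays drawn as a single bond. Signs aside, the labelled atoms bear 0.19 e less charge at the transition state than at the reactant end of the path. In every 100 steps computed alike whose labelled atoms bear over 0.10 e less charge, signs aside, at the transition state, acetonitrile in the conductor-like model lowers the barrier in 31, raises it in 34 and leaves it about the same in 35: this step belongs to the 35 with about the same barrier; in SMD acetonitrile leaves this step's barrier about the same.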